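In `[CH2:4]=[O+:3][O-:8].Fc1ccccc1C[OH:2]>>Fc1ccccc1C[O:2][CH2:4][O:3][OH:8]`, which bonds have to be made, which have to be broken, and what can be read from the structures alone?

The step drawn here, read from left to right, is an addition of the O-H bond of a single water or alcohol molecule across a carbonyl oxide, computed in the gas phase.

Take the bonds by their labels. Two bonds form, C4-O2 and O8-H2, and one breaks, O2-H2. Beside these, C4-O3 drops to a single bond.

On the left side stand two molecules. One is the carbonyl oxide, a chain of three heavy atoms: C4 is a methylene carbon with two hydrogens, O3 in the middle carries a formal positive charge, and O8 at the end carries a formal negative charge. The other is a benzyl alcohol with a fluorine on the ring, on the carbon next to the one that bears the side chain. Its hydroxyl oxygen O2 holds H2 and a methylene carbon joined to the benzene ring.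

On the right side stands one molecule, a hydroperoxide. The formal charges on O3 and O8 are gone. O2 is now an ether oxygen bound to C4, and C4 is a carbon between two oxygens, O2 and O3. O8 now holds the former H2, which makes it the hydroxyl end of the hydroperoxide group.

The class is one in which two molecules become one; both reaction energies are taken between the separate, relaxed molecules of the two sides, the reactant side's energy being taken off the product side's; the level is B3LYP-D3(BJ)/def2-SVP in the gas phase, for geometries and harmonic frequencies too; free energies are for ideal gases at 298.15 K, each species at 1 atm.

For this step the calculation gives a reaction energy of -55.8 kcal/mol in electronic energy and of -40.2 kcal/mol in free energy: its correction is +15.6 kcal/mol.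

+12.5 kcal/mol is the entropy term by itself: two freely moving molecules have become one, which trades translation and rotation for vibration; the remaining +3.1 kcal/mol of the correction comes from zero-point energy and thermal enthalpy.

Taking every class together, over 22,021 computed steps in which two molecules become one, none larger than 28 non-hydrogen atoms, the middle one of the corrections is +18.1 kcal/mol; four in five stay between +16.1 kcal/mol and +19.7 kcal/mol; a step of an unknown class can go by this: add 18.1 kcal/mol to its electronic reaction energy, give or take 2.0 kcal/mol. That margin comes from the classes counted, most of them cycloadditions, and does not hold for every class: many steps that join two molecules add only about 15 kcal/mol.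

Among 95 counted steps of this class the median correction is +15.4 kcal/mol; +13.6 kcal/mol to +16.6 kcal/mol holds four in five; this step lies inside that range.

For a further step of the class: add 15.4 kcal/mol to its electronic reaction energy to obtain the one in free energy; margin 1.8 kcal/mol, that range's farthest reach from its median; such a margin covers the correction alone and says nothing of how accurate either reaction energy is.

The coarser rule, worked on this step, gives -37.7 kcal/mol where the calculation has -40.2 kcal/mol: 2.5 kcal/mol apart, outside the coarser rule's margin of 2.0 kcal/mol.

By the class's rule the estimate is -55.8 kcal/mol plus 15.4 kcal/mol, or -40.4 kcal/mol: a gap of 0.2 kcal/mol to the computed -40.2 kcal/mol, inside that rule's margin of 1.8 kcal/mol; here the class's rule comes nearer.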